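`CC(=O)OC[C:2](CCl)=[O:5].[IrH+:4]1<-2<-3<-4<-5(<-[NH2:3]CC[N:1]1S(c1ccc(cc1)C)(=O)=O)<-[cH]1[cH]2[cH]3[cH-]5[cH]41`

The organic partner is a ketone, with carbonyl carbon C2 double-bonded to O5 and carrying a chloromethyl arm and an acetoxymethyl arm; it has no bond to the metal and sits beside a half-sandwich iridium hydride complex. The step is drawn as follows: `CC(=O)OC[C:2](CCl)=[O:5].[IrH+:4]1<-2<-3<-4<-5(<-[NH2:3]CC[N:1]1S(c1ccc(cc1)C)(=O)=O)<-[cH]1[cH]2[cH]3[cH-]5[cH]41>>CC(=O)OC[C@H:2](CCl)[OH:5].[Ir+:4]<-1<-2<-3<-45(<-[cH-]6[cH]1[cH]4[cH]3[cH]26)[N:1](CC[NH:3]5)S(=O)(=O)c1ccc(C)cc1`. The neural network potential OrbMol v2 supplied the geometries and energies. Arrows mark atoms through which ligands lend electrons to the metal, and neighbouring carbons with arrows are held side-on as one unit. At the start Ir4 bears cyclopentadienyl and a tosylated ethylenediamine. The tosyl group sits on N1, N3 carries H3, and both nitrogens close a five-membered chelate ring with Ir4, which also holds H4. The charges drawn on the metal and on its ring cancel, and the complex is neutral. At the start and at the end the two drawn molecules form one complex. As drawn, the step is a transfer of two hydrogens, one from iridium and one from nitrogen, to a carbonyl group. As the drawing has it, C2-H4 and O5-H3 form while Ir4-H4 and N3-H3 break.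

The forecaster saw the drawing, the kind of step, the method and a note on the starting form, but no number. The forecaster took the start for a neutral, saturated iridium hydride, in which H4 stayed clearly hydridic even with a ring that gave less electron density than a permethylated one, and in which H3 was made acidic by the metal and by the sulfonyl-bearing N1. It judged C2 strongly electrophilic, with both arms withdrawing electrons, and took this to lower the barrier and place the saddle point early. It pictured a concerted, asynchronous outer-sphere transfer through a six-membered arrangement, with H4 moving ahead to C2 while H3 stayed mostly on N3 and hydrogen-bonded to O5. The energy was counted from a minimum where the ketone probably already sat hydrogen-bonded to N3-H3, and little reorganisation beyond bending C2 out of plane seemed needed, so the gas-phase barrier was thought to be modest. For the overall energy it weighed an amido metal, short of a hydride but stabilised by donation from N1 and N3, against the favourable reduction of an activated ketone to an alcohol still hydrogen-bonded to the amido nitrogen, and it settled on mild exothermicity. At the transition state it pictured the forming bond from C2 to H4 still long, well above a normal carbon-hydrogen bond, and the bond from Ir4 to H4 only moderately stretched, as an early transition state demanded.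

OrbMol v2 approximates ωB97M-V/def2-TZVPD, and a small network taught at this level on similar steps corrected its electronic energies. Electronic energies hold no zero-point energy, while a hydrogen moves in this step. The scale is gas-phase electronic energy, from the starting form. The path crosses a saddle point 22.0 kcal/mol above the start. A single conformer and arrangement of the partners was followed, and a lower one may exist. For the barrier the guess came to 7.0 kcal/mol, 15.0 kcal/mol too low. The end lies 4.8 kcal/mol above the start, and the forecast of -5.0 kcal/mol for the end minus the start was 9.8 kcal/mol too low.

The geometry begins with the hydride. Ir4-H4 passes from 1.59 Å in the first minimum to 1.95 Å in the transition structure, and the guess of 1.72 Å for Ir4-H4 at the saddle point lay 0.23 Å too short. C2-H4 goes from 1.20 Å at the saddle to 1.10 Å in the second minimum, and for C2-H4 at the saddle the forecast stood at 1.65 Å, 0.45 Å too long. The angle Ir4-H4-C2 is 153° in the transition state. At the saddle point the hydride lies nearer to carbon than to the metal but still bridges both, and the proton is on the move. In the first minimum N3-H3 is 1.02 Å, at the transition state 1.13 Å, and at the transition state the angle N3-H3-O5 comes to 165°. No length is given for O5-H3 at the transition state, where the method is less sure. O5-H3 is 0.98 Å in the second minimum. The carbonyl unit becomes the alcohol carbon along the same path: O5-C2 is 1.21 Å in the first minimum, 1.32 Å at the saddle point and 1.41 Å in the second minimum. Both nitrogens stay on the metal throughout. At the transition state Ir4-N3 stands at 2.10 Å; it is 2.14 Å in the first minimum and 1.96 Å in the second minimum, and Ir4-N1 is 2.09 Å in the first minimum, 2.04 Å at the saddle point and 1.99 Å in the second minimum.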